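How much does the kind of calculation matter for the barrier of this step, and what do I allow for on a next step of its class?

Let's start with the drawing, and read the groups off it: `C#[C:8][CH2:7]/[N:9]=[CH:6]/C>>C[C-:6]=[N+:9]=[CH2:7].C#[CH:8]`. By its class are meant the steps of two public data sets, computed anew, that share its pattern of bonds formed, broken and changed in order between the same elements.

On the left is one molecule, an imine with a terminal alkyne on its nitrogen side. Take the chain atom by atom. C6 is the imine carbon; it carries a methyl group and the hydrogen H6, and a double bond joins it to N9. N9 carries the methylene carbon C7. C7 carries C8, the inner carbon of the alkyne, and C8 is joined by a triple bond to the terminal carbon, which bears a hydrogen of its own. The methyl group on C6 and the two hydrogens on C7 stay where they are drawn on both sides of the arrow.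

Now the changes, all of them in the same step. Two bonds break: C6-H6 and C7-C8. One bond forms: C8-H6. C7-N9, drawn as a single bond in the imine, rises to a double bond. So H6 passes from C6 to C8, and the alkyne unit parts from the rest of the molecule.

One molecule gives two. C8 now bears the former H6 in place of C7, which makes the alkyne fragment acetylene, `C#C`. The other fragment is `[CH2:7]=[N+:9]=[C-:6]C`: N9 now has a double bond to each neighbour and a formal positive charge, C6 bears the methyl group and a formal negative charge, and C7 is a methylene end.

The geometries come from B3LYP-D3(BJ)/def2-SVP; the barriers, electronic energies in the gas phase, count from the minimum at the reactant end of the path. This step's barrier reads 64.8 kcal/mol at B3LYP/def2-SVP and 64.7 kcal/mol at B3LYP-D3(BJ)/def2-SVP, a move by -0.1 kcal/mol. Among the 48 steps of its class computed alike the median move is -0.2 kcal/mol; between -0.7 kcal/mol and +0.2 kcal/mol lie eight of ten: this step lies inside that span. A small median move, -0.2 kcal/mol: what counts on a next step of this class computed alike is the allowance, 0.5 kcal/mol around the barrier at B3LYP/def2-SVP with the median added: it held in eight of ten or more of these steps. This step's own sum, 64.6 kcal/mol, misses its barrier at B3LYP-D3(BJ)/def2-SVP by 0.1 kcal/mol: within the allowance; with nothing added the two barriers lie 0.1 kcal/mol apart; this step is one of the 48 steps counted. With the geometries unchanged, a better level, ωB97M-V/def2-TZVP, gives this step a barrier of 73.3 kcal/mol.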